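The 3,5-difluorophenyl member: `C[C:5]1(C)[CH:3]=[C:7](c2cc(F)cc(F)c2)[CH:4]=[CH:1][S:9]1>>C[C:5](C)=[CH:3]/[C:7](c1cc(F)cc(F)c1)=[CH:4]\[CH:1]=[S:9]`. The trifluoromethyl member: `C[C:5]1(C)[CH:3]=[C:7](C(F)(F)F)[CH:4]=[CH:1][S:9]1>>C[C:5](C)=[CH:3]/[C:7](C(F)(F)F)=[CH:4]\[CH:1]=[S:9]`.

The two reactions drawn here belong to one class: read from left to right, each is a six-electron ring opening of a 2H-thiopyran, in which the bond from sulfur to the saturated ring carbon breaks, to an open-chain thiocarbonyl compound with a cis middle double bond.

One swap separates the two structures: the group on C7. In the 3,5-difluorophenyl member that group is a difluorinated benzene ring, attached through a ring carbon; in the trifluoromethyl member it is a carbon bearing three fluorines. Everything else is drawn identically.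

Each reactant is a six-membered ring of one sulfur and five carbons. Going round from sulfur: S9, C1, C4, C7, C3, C5, and back to S9. C5 is the saturated carbon and carries two methyl groups. C1, C4 and C3 each carry one hydrogen. The ring double bonds are C4-C1 and C3-C7.

Now the bond changes. S9-C5 breaks, and no new bond forms between atoms that were apart. S9-C1 rises to a double bond, C5-C3 rises to a double bond, and C7-C4 rises to a double bond. C3-C7 drops to a single bond, and C4-C1 drops to a single bond.

Location of the swapped group: C7 is neither end of the breaking bond. C3 stands between C7 and C5, while C4 and C1 stand between C7 and S9.

Each product is an open chain with three double bonds, sulfur at one end and the two methyl groups at the other.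

Every barrier below is computed at B3LYP-D3(BJ)/def2-SVP in the gas phase; gaps of 1.0 kcal/mol or less are left uncalled; either member's barrier starts from the reactant at its lowest located minimum; both kinds of energy are asked on one set of geometries, optimised at B3LYP-D3(BJ)/def2-SVP, with the harmonic frequencies from there; a zero-point-corrected energy holds the electronic energy and the zero-point energy of the harmonic vibrations.

In electronic energy, the 3,5-difluorophenyl member has a barrier of 21.6 kcal/mol and the trifluoromethyl member one of 24.2 kcal/mol; the gap is 2.6 kcal/mol, and the lower barrier is the 3,5-difluorophenyl member's.

The 3,5-difluorophenyl member's barrier stands at 20.3 kcal/mol and the trifluoromethyl member's at 22.8 kcal/mol in the zero-point-corrected energy; the gap is 2.5 kcal/mol, and the lower barrier is the 3,5-difluorophenyl member's.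

From electronic energy to the zero-point-corrected energy the 3,5-difluorophenyl member's barrier moves by -1.3 kcal/mol and the trifluoromethyl member's by -1.4 kcal/mol; the trifluoromethyl member's barrier less the 3,5-difluorophenyl member's makes a gap of +2.6 kcal/mol before the change and of +2.5 kcal/mol after, a move of 0.1 kcal/mol.

Taking the counted pairs of the class together, 263 pairs of 242 reactions, barriers move by 1.3 kcal/mol in the median, gaps by 0.1 kcal/mol, each taken without its sign; in eight of ten pairs the gap moves by 0.2 kcal/mol at most; among the 160 pairs with a called gap in electronic energy the order is the same in the zero-point-corrected energy for 158, the other way round for none and too close to call for 2; this pair is among those counted.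

If a further pair of this class is in question, what the gap is in electronic energy serves as the estimate in the zero-point-corrected energy, and 0.2 kcal/mol is what eight of ten keep within; against a gap's 0.1 kcal/mol, a barrier's own median move is 1.3 kcal/mol: twice as much or more; the 0.2 kcal/mol comes from the spread of the gaps' moves and holds nothing of the error of the harmonic treatment.

This pair's gap moves by 0.1 kcal/mol, within the 0.2 kcal/mol that eight of ten keep; the 3,5-difluorophenyl member has the lower barrier in electronic energy and in the zero-point-corrected energy alike: the order holds.

How often such an estimate holds was counted on some computed cases of the class; for further cases it may hold less often.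

Outside that comparison, on the same geometries, the more reliable ωB97M-V/def2-TZVP gives electronic barriers of 30.2 kcal/mol for the 3,5-difluorophenyl member and 32.8 kcal/mol for the trifluoromethyl member.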